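`O=[S@@:6]1[CH2:1][C:9](c2cccc(Cl)c2)=[CH:2][CH2:7][O:3]1`

Take C1-S6 and C7-O3, the two bonds that break in `O=[S@@:6]1[CH2:1][C:9](c2cccc(Cl)c2)=[CH:2][CH2:7][O:3]1>>O=[S:6]=[O:3].Clc1cccc([C:9](=[CH2:1])[CH:2]=[CH2:7])c1`.

The step drawn here, read from left to right, is a retro-hetero-Diels-Alder loss of sulfur dioxide from a sultine to a diene.

What is the reactant? You have a ring of six members, running S6, O3, C7, C2, C9, C1 and back to S6. S6 carries a second oxygen outside the ring, doubly bonded, and it is a stereocentre as drawn. What sits on the carbons? C1 and C7 are methylene carbons, C2 bears one hydrogen, and C9 carries a phenyl group with a chlorine at its meta position. The ring's one carbon-carbon double bond lies between C9 and C2.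

What is new in the products? With the two bonds gone, the ring is open and two molecules stand apart. O3-S6 rises to a double bond, and S6 now bears its two oxygens as sulfur dioxide. C1-C9 rises to a double bond. C2-C7 rises to a double bond. C9-C2 drops to a single bond. The diene now has methylene ends at C1 and C7, and C9 bears the chlorophenyl group. And the shape of the saddle point? There the reacting atoms form a ring of six atoms, exo.

One level throughout, B3LYP-D3(BJ)/def2-SVP, geometries and harmonic frequencies included; 298.15 K, an ideal gas at 1 atm; in this class one molecule passes through the saddle point; each barrier is taken from the reactant at its lowest located minimum.

Three terms lead from the electronic barrier to the free energy of activation: zero-point energy, thermal enthalpy, and minus the temperature times the entropy, each as a change.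

For this step the calculation gives 21.0 kcal/mol in electronic energy and 19.2 kcal/mol in free energy: its correction is -1.8 kcal/mol.

-0.2 kcal/mol is the entropy term by itself: translation and nearly all rotation of the single molecule carry through to the saddle point unchanged.

The class is counted over 324 steps: their median correction is -1.9 kcal/mol, and four in five of them fall between -2.3 kcal/mol and -1.2 kcal/mol; the step told here lies inside that range.

With 1.9 kcal/mol taken off, the electronic barrier met the barrier in free energy within 0.7 kcal/mol in at least four of five counted steps; the same serves for a further step of the class.

The rule's answer for this step is 19.1 kcal/mol, the calculated barrier 19.2 kcal/mol; they part by 0.1 kcal/mol: inside the margin.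

How often such an estimate holds was counted on some computed cases of the class; for further cases it may hold less often.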